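`CO[C:3]1=[CH:9][C@@H:8](C[Si](C)(C)C)[C:4]1=O`

Notes to self on this pair. Both substrates are four-membered rings with a ketone and a methoxy group. In each one, C3 carries the methoxy group, C4 is the carbonyl carbon, C9 is the ring CH and C8 is the saturated carbon. On C8, `COC1=C[C@@H](C[Si](C)(C)C)C1=O` has a (trimethylsilyl)methyl group and `COC1=C[C@@H](c2cccnc2)C1=O` has a 3-pyridyl group. Nothing else differs. The whole step, drawn for the first member, is `CO[C:3]1=[CH:9][C@@H:8](C[Si](C)(C)C)[C:4]1=O>>CO[C:3](/[CH:9]=[CH:8]/C[Si](C)(C)C)=[C:4]=O`.

Reading the drawing: C4-C8 breaks, C4-C3 rises to a double bond, C9-C8 rises to a double bond and C3-C9 drops to a single bond. The varied group therefore sits directly on an atom that loses a bond, and the carbon bearing it ends up in the new alkene. What does a group in that spot do to the barrier?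

The forecaster reasoned that C8 would gain p character as C4-C8 stretches. The forecaster expected the 3-pyridyl ring to conjugate with the developing C9-C8 double bond. That conjugation should stabilize the transition state, and the reactant should get none of it. The forecaster judged that the pyridyl nitrogen would blunt this slightly. The forecaster assumed that the (trimethylsilyl)methyl group could help C8 through a single interaction of its carbon-silicon bond. The forecaster concluded that the 3-pyridyl member would have the lower barrier. It also guessed a size for the gap.

The level is ωB97M-V/def2-TZVP//B3LYP-D3(BJ)/def2-SVP in the gas phase and the energies are given in electronic energy, unless something else is named; a barrier is counted from the minimum at the reactant end of the path. The blind forecast that the 3-pyridyl member would have the lower barrier holds: the barrier in electronic energy above the minimum at the reactant end of the path at ωB97M-V/def2-TZVP//B3LYP-D3(BJ)/def2-SVP in the gas phase for the 3-pyridyl member, 29.1 kcal/mol, is lower than that for the (trimethylsilyl)methyl member, 30.8 kcal/mol. As for the margin, the blind forecast of 2.0 kcal/mol for the gap by which the 3-pyridyl member would lie below the other, both barriers taken in electronic energy above the minimum at the reactant end of the path at ωB97M-V/def2-TZVP//B3LYP-D3(BJ)/def2-SVP in the gas phase, came out 0.3 kcal/mol too large, which counts as a hit. In the calculation, the barrier in electronic energy above the minimum at the reactant end of the path at ωB97M-V/def2-TZVP//B3LYP-D3(BJ)/def2-SVP in the gas phase of the 3-pyridyl member lies 1.7 kcal/mol below that of the (trimethylsilyl)methyl member.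

Now the two transition states. The bond to ask about is C4-C8, the one on the carbon bearing the group. Bond orders are Wiberg bond orders in the IAO basis, at B3LYP-D3(BJ)/def2-SVP. Taking that breaking bond, the share of its change in bond order that C4-C8 has made at the transition state of the (trimethylsilyl)methyl member, 59%, and that at the transition state of the 3-pyridyl member, 64%, are about the same.

Next, where each saddle point sits along its path. Here the transition state of the (trimethylsilyl)methyl member is central, and the transition state of the 3-pyridyl member is late.

Then where the step ends, with the open-chain product in each case. At that end of the path, the reaction energy in electronic energy between the minima at the two ends of the path at ωB97M-V/def2-TZVP//B3LYP-D3(BJ)/def2-SVP in the gas phase for the (trimethylsilyl)methyl member, 12.7 kcal/mol, is higher than that for the 3-pyridyl member, 10.7 kcal/mol.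

Two figures to keep beside these, from the method that made the geometries. The calculation also has a 27.1 kcal/mol barrier in electronic energy above the minimum at the reactant end of the path at B3LYP-D3(BJ)/def2-SVP in the gas phase for the (trimethylsilyl)methyl member. Next to it stands a 23.5 kcal/mol barrier in electronic energy above the minimum at the reactant end of the path at B3LYP-D3(BJ)/def2-SVP in the gas phase for the 3-pyridyl member.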